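The reactant `[OH:9][C@H:1]1CN2C[C@@H]12` is a small bicyclic amine in which a three-membered ring and a four-membered ring share a carbon-nitrogen edge. The carbinol carbon C1 belongs to the four-membered ring. It bears the hydroxyl oxygen O9 and the hydrogen H1, and its two ring neighbours are the bridgehead carbon and a methylene group that leads on to the nitrogen. O9 in turn carries the hydrogen H9. The labelled reaction is `C1[C@@H]2N1C[C@@H:1]2[OH:9]>>[H][H].C1[C@@H]2N1C[C:1]2=[O:9]`. Two bonds to hydrogen, C1-H1 and O9-H9, break. A new bond, H9-H1, forms, and O9-C1 rises to a double bond, which leaves the ketone `[O:9]=[C:1]1CN2C[C@@H]12` beside a hydrogen molecule. The four reacting atoms C1, H1, H9 and O9 make up a ring of four atoms at the transition state, while the bicyclic skeleton is drawn the same on both sides.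

From the structures alone, the forecaster reasoned that a four-centre arrangement with two bonds breaking and one forming should be costly. It reasoned that the bicyclic skeleton would do nothing to ease this, so a very high barrier was expected. On the sequence, the forecaster thought that loosening C1-H1 would be the hard part, and it reasoned that this bond would stretch before H9-H1 had any strength. The forecaster assumed an energetically unfavourable reaction, so it expected a transition state of product-like, late character. The forecaster pictured a single saddle, and it expected no stalled region on the way.

Two conventions are needed for what comes next. Throughout, energies are given in electronic energy at B3LYP-D3(BJ)/def2-SVP in the gas phase, unless something else is named, and a barrier is counted from the minimum at the reactant end of the path. In addition, by bond order is meant the Wiberg bond order in the IAO basis.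

The path can now be entered at its reactant end, where the thing to look at is the distance between the two hydrogens and the state of the two bonds that hold them. The calculation places the atoms as follows: 4% into the stretch of the path in which the bonds change, the electronic energy at B3LYP-D3(BJ)/def2-SVP in the gas phase stands at 39.1 kcal/mol above the minimum at the reactant end of the path; H9-H1 is 1.45 Å long (bond order 0.01), C1-H1 is 1.24 Å long (0.88), O9-H9 is 1.00 Å long (0.76).

The next matter is the top of the profile, and with it the question of how the three bonds to hydrogen stand relative to one another there. According to the calculation, the transition state lies at 44% of the stretch of the path in which the bonds change. For the climb to that point the calculation gives a barrier of 87.8 kcal/mol in electronic energy above the minimum at the reactant end of the path at B3LYP-D3(BJ)/def2-SVP in the gas phase. A single-point energy on the same geometries gives a barrier of 89.9 kcal/mol in electronic energy above the minimum at the reactant end of the path at ωB97M-V/def2-TZVP//B3LYP-D3(BJ)/def2-SVP in the gas phase. On the height: the blind forecast of 82.0 kcal/mol for the barrier in electronic energy above the minimum at the reactant end of the path at B3LYP-D3(BJ)/def2-SVP in the gas phase came out 5.8 kcal/mol too low.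

Just beyond the saddle the same three distances are worth reading again, now with H1 and H9 each placed between an old partner and a new one. In the calculation, 48% into the stretch of the path in which the bonds change, the electronic energy at B3LYP-D3(BJ)/def2-SVP in the gas phase stands at 87.3 kcal/mol above the minimum at the reactant end of the path; H9-H1 is 0.98 Å long (bond order 0.32), C1-H1 is 1.51 Å long (0.31), O9-H9 is 1.40 Å long (0.14).

For the two bonds that the sequence concerns, the calculation finds that C1-H1 is half changed at 39% of the stretch of the path in which the bonds change, and that H9-H1 is half changed at 58% of that stretch. On the sequence itself: the blind forecast that C1-H1 would change before H9-H1 along the path has the numbers leaning in its favour: they put C1-H1 ahead, though not by enough on every measure for a firm call. On the position of the saddle: the forecast that the transition state would be late does not hold: judged by how far the bond changes have come, the transition state is central. On the shape of the path: the forecast that the path would run in one stage holds: the path runs in one stage.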